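`O=[N+]([O-])c1cccc(C[C:2][Cl:4])c1.C[SiH3:7]`

Notes for later, straight from the drawing. C2 bears Cl4 and stands next to a methylene group that leads to a benzene ring, while Si7 bears a methyl group and H7. The step as drawn: `O=[N+]([O-])c1cccc(C[C:2][Cl:4])c1.C[SiH3:7]>>C[SiH2:7][C@@H:2](Cc1cccc([N+](=O)[O-])c1)[Cl:4]`. The step drawn here, read from left to right, is an insertion of a singlet carbene into the Si-H bond of a hydrosilane.

Left side, two molecules. One is the carbene `O=[N+]([O-])c1cccc(C[C:2][Cl:4])c1`, a benzene ring with a nitro group and, meta to that group, a side chain made of the methylene carbon and C2. C2 is drawn with two bonds, one to Cl4 and one to the methylene carbon, and it carries no hydrogen. The formal charges on the left sit in the nitro group, plus on nitrogen and minus on one oxygen, and they cancel within that group. The other molecule is methylsilane, `C[SiH3:7]`, with Si7 drawn with four bonds; the one that matters here is the bond to H7.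

Right side, one molecule: `C[SiH2:7][C@H:2]([Cl:4])Cc1cccc([N+](=O)[O-])c1`. Two bonds form and one breaks. C2-Si7 is new, joining the two molecules, and C2-H7 is new as well. Si7-H7 is gone. Both new bonds end at C2, which is drawn with four bonds on this side, and the former H7 and Si7 are now both attached to it. C2 is a stereocentre in the product, drawn with one configuration.

Throughout this class two molecules become one; everything here is at B3LYP-D3(BJ)/def2-SVP in the gas phase, the geometries and harmonic frequencies too; both reaction energies are taken between the separate, relaxed molecules of the two sides, the reactant side's energy being taken off the product side's; 298.15 K, every species an ideal gas at 1 atm. For this step the calculation gives a reaction energy of -93.9 kcal/mol in electronic energy and of -76.3 kcal/mol in free energy: its correction is +17.6 kcal/mol. The entropy term alone comes to +12.4 kcal/mol: the product is one molecule where two moved and turned freely, and that motion is now vibration; the rest of the correction, +5.2 kcal/mol, is zero-point energy and thermal enthalpy. Taking every class together, over 22,021 computed steps in which two molecules become one, none larger than 28 non-hydrogen atoms, the middle one of the corrections is +18.1 kcal/mol; four in five stay between +16.1 kcal/mol and +19.7 kcal/mol; where no class is known, add 18.1 kcal/mol to the electronic reaction energy and keep a margin of 2.0 kcal/mol. The margin is too narrow for some kinds of joining, though, whose correction is only about 15 kcal/mol. In this class by itself 39 steps are counted: a median correction of +16.8 kcal/mol, with four in five from +15.1 kcal/mol to +18.3 kcal/mol; this step lies inside that range. With the class known, add 16.8 kcal/mol to a further step's electronic reaction energy to get the one in free energy, with a margin of 1.7 kcal/mol, that range's farthest reach from its median; both margins are on the correction between the two kinds of energy, neither on the level's own error. Worked on this step, the rule by the count of molecules gives -75.8 kcal/mol; computed: -76.3 kcal/mol; 0.5 kcal/mol apart, inside the count's margin of 2.0 kcal/mol. The class's rule yields -93.9 kcal/mol plus 16.8 kcal/mol, that is -77.1 kcal/mol, and leaves 0.8 kcal/mol to the computed -76.3 kcal/mol: inside the class's margin of 1.7 kcal/mol; here the coarser rule comes nearer.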